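`CC(C)[C:6](=[O:1])[CH:9]=[C:10]=[O:7].[CH2:3]=[O:5]>>CC(C)[C:6]1=[CH:9][C:10](=[O:7])[O:5][CH2:3][O:1]1`

`CC(C)[C:6](=[O:1])[CH:9]=[C:10]=[O:7].C[CH:3]=[O:5]>>CC(C)[C:6]1=[CH:9][C:10](=[O:7])[O:5][C@@H:3](C)[O:1]1`

The two reactions shown share their class: either one, taken from left to right as drawn, is a [4+2] cycloaddition of an alpha-oxoketene with a carbonyl compound to a 1,3-dioxin-4-one.

The hydrogen member and the methyl member start from one and the same alpha-oxoketene: C6 carries a double bond to O1 and a single bond to C9, while C9 is doubly bonded to C10, and C10 is doubly bonded to O7. Each left-hand side also holds a carbonyl compound, whose carbon C3 is doubly bonded to O5. Each right-hand side is a single molecule with a six-membered ring, made up of C6, C9, C10, O5, C3 and O1, and O7 stands outside this ring on C10. The right-hand side has two bonds that the left-hand side lacks: O1-C3 forms, and C10-O5 forms. Three double bonds of the left-hand side are gone: O1-C6 drops to a single bond, C9-C10 drops to a single bond, and C3-O5 drops to a single bond. C6-C9 rises to a double bond. The one group that is changed stands on C3: where the hydrogen member has a hydrogen atom, the methyl member has a methyl group. On each side of the reaction this group sits directly on C3, an atom whose bonds change: on the left on the carbonyl carbon, on the right on the ring carbon between O1 and O5.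

Both reaction energies are defined alike: the difference between the separate, relaxed molecules of the two sides, with the left-hand side subtracted; only the level changes; the reaction energies stay electronic and in the gas phase; a difference of 1.0 kcal/mol or less is too close to call; above that, the lower reaction energy is the more negative or less positive one; structures are not part of the comparison: reactants and products are those optimised at B3LYP-D3(BJ)/def2-SVP for both levels.

At B3LYP-D3(BJ)/def2-SVP the reaction energy of the hydrogen member is -36.9 kcal/mol and that of the methyl member -34.7 kcal/mol, so that the hydrogen member lies 2.2 kcal/mol lower.

At ωB97M-V/def2-TZVP, -36.0 kcal/mol is computed as the reaction energy of the hydrogen member, -33.9 kcal/mol as that of the methyl member; the hydrogen member's reaction energy is the lower of the two, by 2.1 kcal/mol.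

On paper, the methyl member's reaction forwards and the hydrogen member's backwards add up to an exchange, whose energy is the methyl member's reaction energy less the hydrogen member's.

Between B3LYP-D3(BJ)/def2-SVP and ωB97M-V/def2-TZVP the shifts in reaction energy are +0.9 kcal/mol for the hydrogen member, +0.8 kcal/mol for the methyl member; the difference was +2.2 kcal/mol and becomes +2.1 kcal/mol: a change of 0.1 kcal/mol.

Within the class (824 counted pairs from 468 reactions), this change of level shifts a reaction energy by 1.3 kcal/mol and the difference within a pair by 0.6 kcal/mol, median sizes; in eight pairs out of ten the difference changes by at most 1.4 kcal/mol; a lower member is named at B3LYP-D3(BJ)/def2-SVP in 551 pairs; at ωB97M-V/def2-TZVP that member stays lower in 472, gives way in 1, and the call is too close in 78; this pair was itself counted.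

Given a further pair from this class, carry the difference at B3LYP-D3(BJ)/def2-SVP over unchanged; eight times out of ten the difference at ωB97M-V/def2-TZVP lies within 1.4 kcal/mol of that; the ranking is kept in 472 of 551 ranked pairs; for a single reaction energy the median shift is 1.3 kcal/mol, two times the difference's 0.6 kcal/mol or more; the counts compare one setting with the other and give no verdict on either level.

In this pair the difference changes by 0.1 kcal/mol, within the rule's 1.4 kcal/mol; at B3LYP-D3(BJ)/def2-SVP as at ωB97M-V/def2-TZVP, the lower reaction energy belongs to the hydrogen member.

How often such an estimate holds was counted on some computed cases of the class; for further cases it may hold less often.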